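Drawn as `C[C:4](=O)[NH:7][C:8]1(C)C[CH2:3]1>>[H]/[N:7]=[C:8](\C)C[CH2:3][C:4](C)=O`, the step starts from a secondary amide: N7 bears one hydrogen and the acetyl carbon C4 bears a methyl group and the carbonyl oxygen, while C8 bears a methyl group and belongs to a cyclopropane ring. A carbon-carbon bond forms, a carbon-carbon bond breaks, a carbon-nitrogen bond breaks and a carbon-nitrogen single bond becomes a double bond: this pattern the step shares with the other members of its class, steps that start from one molecule, all from two public data sets, all recomputed alike. Of a structure only the changing bonds, and which of them have an atom in common, decide on membership; 10 non-hydrogen atoms is the largest member's size. Besides N7 and its methyl group, C8 is bonded to two ring methylene carbons, C3 and an unlabelled one, and these two are bonded to each other. C4 has no bond to C3 in the reactant. C8-C3 breaks, which opens the three-membered ring, and N7-C4 breaks, which takes the acetyl group off the nitrogen. C3-C4 forms in the same step, so the acetyl group ends up on the methylene carbon C3. C8-N7 rises to a double bond. At the saddle point C3, C4, N7 and C8 form a ring of four atoms. The product is an open-chain ketone and imine: C4 is now a ketone carbon bonded to C3, C8 is an imine carbon, N7 bears one hydrogen, and the two methylene carbons link C4 to C8. Both barriers are electronic energies in the gas phase, counted from the minimum at the reactant end of the path, on geometries from B3LYP-D3(BJ)/def2-SVP. This step's barrier is 73.0 kcal/mol at B3LYP/def2-SVP and 72.1 kcal/mol at B3LYP-D3(BJ)/def2-SVP: it moves by -0.9 kcal/mol. Over 162 steps of the class, computed alike, that change has a median of -0.6 kcal/mol; its middle eight tenths run from -1.7 kcal/mol to +0.2 kcal/mol: this step lies inside that span. The class's median move, -0.6 kcal/mol, is smaller than the allowance, so it is the allowance that counts; for a next step computed alike expect the barrier at B3LYP-D3(BJ)/def2-SVP within 1.1 kcal/mol of its barrier at B3LYP/def2-SVP plus the class's median: in the class itself that held for eight of ten or more of the steps. Left as it stands, this step's 73.0 kcal/mol at B3LYP/def2-SVP lies 0.9 kcal/mol from its barrier at B3LYP-D3(BJ)/def2-SVP; the sum with the median, 72.4 kcal/mol, is 0.3 kcal/mol off, within the allowance. This step belongs to the 162 steps counted.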